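A: The forecaster could see only the structures, the bonds that change, the level and the medium; it could see no number of the calculation.

B: Then start with what it could see. What is the step as drawn?

A: Here it is: `CCO[C:3]1=[C:6](C)[C@H:4]2CC[C@@H:1]1[C:5]2=[O:2]>>CCO[C:3]1=[CH:1]CC[CH:4]=[C:6]1C.[C-:5]#[O+:2]`

As drawn, from left to right, this step is a cheletropic loss of carbon monoxide from a cyclic ketone to a diene.

B: Walk me through the skeleton before anything moves.

A: C1 and C4 are the bridgeheads, and three bridges span them. C5, which carries O2, is the one-atom bridge. C3 and C6 make up the second bridge and share its double bond, with the ethoxy group on C3 and the methyl group on C6. Two methylene groups make up the third bridge. C3 is joined to C1, and C6 is joined to C4.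

B: And what has to change?

A: C4-C5 and C1-C5 break, so C5 leaves with O2 as carbon monoxide. C4-C6 and C3-C1 rise to double bonds, C5-O2 rises to a triple bond, and C6-C3 drops to a single bond. The ring left in the diene has six atoms.

B: What did the forecaster make of the barrier from that drawing alone?

A: The forecaster reasoned that the carbon monoxide fragment was exceptionally stable and that the six electrons could reorganise in an allowed pericyclic fashion.

B: Did it give the two substituents any weight?

A: The forecaster thought that the ethoxy group would enrich the alkene with electron density. It thought that the methyl group would add a small push of the same kind. Both effects should lower the barrier relative to the unsubstituted parent. The forecaster inferred its figure for the barrier from these points.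

B: And the two bonds to C5?

A: Both were expected to stretch past a normal single bond and to stay unsevered at the transition state. The forecaster reasoned that the ethoxy group next to C1 would leave C1-C5 the longer of the two.

B: What position along the path did it choose?

A: It judged the transition state central, since both bonds would need substantial stretching.

B: Now the calculation. What are the terms of its energies?

A: Barriers are counted from the reactant at its lowest located minimum; unless something else is named they are given in electronic energy with zero-point energy, in the gas phase, at PBE0-D3(BJ)/def2-TZVP//B3LYP-D3(BJ)/def2-SVP.

B: How high is the barrier, then?

A: On the geometries optimised at B3LYP-D3(BJ)/def2-SVP, the saddle point's and those of the minima on both sides, the barrier in electronic energy with zero-point energy above the reactant at its lowest located minimum in the gas phase comes to 31.6 kcal/mol at B3LYP-D3(BJ)/def2-SVP, 30.4 kcal/mol at B3LYP-D3(BJ)/6-31G(d), 38.3 kcal/mol at PBE0-D3(BJ)/def2-SVP, 37.7 kcal/mol at ωB97X-D/6-311+G(d,p) and 36.0 kcal/mol at PBE0-D3(BJ)/def2-TZVP. The blind forecast of 30.0 kcal/mol for the barrier in electronic energy with zero-point energy above the reactant at its lowest located minimum at PBE0-D3(BJ)/def2-TZVP//B3LYP-D3(BJ)/def2-SVP in the gas phase lies 6.0 kcal/mol under the calculated value.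

B: What does the path look like at its top?

A: The path has a single stage, and the saddle point carries a single imaginary frequency of 496i cm-1. C4-C5 makes up 46% of the stretching of the two breaking bonds in the imaginary mode, and C1-C5 makes up 54% of the stretching of the two breaking bonds in the imaginary mode.

B: Give me the two lengths, starting from the reactant.

A: The optimised reactant has C4-C5 measuring 1.54 Å at the reactant end of the path and C1-C5 measuring 1.55 Å. The saddle point has C4-C5 measuring 2.09 Å at the transition state; the forecast of 2.04 Å for C4-C5 is 0.05 Å shorter than the calculated value and counts as a hit.

B: And the bond beside the ethoxy-bearing carbon?

A: In the same structure the calculation has C1-C5 measuring 2.03 Å; the forecast of 2.12 Å for C1-C5 is 0.09 Å longer than the calculated value and counts as a hit. C4-C5 at the transition state, 2.09 Å, is longer than C1-C5, 2.03 Å. The forecast that C1-C5 would be the longer of the two does not hold.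

B: What about the rest of the skeleton?

A: The bond orders are of Wiberg's kind, in the IAO basis and the charges are IAO charges, at B3LYP-D3(BJ)/def2-SVP. The bonds to C5 stand at C4-C5 with a bond order of 0.40 at the transition state and C1-C5 with a bond order of 0.44. Around the ring the saddle point has C4-C6 with a bond order of 1.37, C3-C1 with a bond order of 1.30 and C6-C3 with a bond order of 1.31. The departing fragment has C5-O2 with a bond order of 2.16.

B: What happens on the departing carbon itself?

A: The calculation puts a charge of 0.40 e on C5 at the reactant end of the path and a charge of 0.17 e on C5 at the transition state.

B: So where does the saddle point stand between the two ends?

A: C4-C5 has covered 56% of the way to its product bond order, and C1-C5 has covered 52% of the way to its product bond order. The two breaking bonds have made 54% of their change in bond order on average. The blind forecast that the transition state would be central holds: the saddle point is central.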